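`CC[N:2]=[CH2:6].[H]/N=[CH:9]/[NH2:5]`

The ring of four reacting atoms at the saddle point, C6, C9, N5 and N2, belongs to this reaction: `CC[N:2]=[CH2:6].[H]/N=[CH:9]/[NH2:5]>>[H]/N=[CH:9]/[CH2:6][N:2](CC)[NH2:5]`. In this step a carbon-carbon bond forms, a nitrogen-nitrogen bond forms, a carbon-nitrogen bond breaks and a carbon-nitrogen double bond becomes a single bond; the steps of its class, steps that start from two molecules, taken from a public data set and computed anew, all share this pattern of bonds between the same elements. Membership goes by the changing bonds and by which of them share an atom, not by what else the molecules bear; the largest member has 10 non-hydrogen atoms. Start with the two molecules. One is a small imine, `[CH2:6]=[N:2]CC`: C6 is a bare methylene end, double-bonded to N2, and N2 carries an ethyl group and no hydrogen. The other is formamidine, `[H]/N=[CH:9]/[NH2:5]`: its one carbon, C9, bears a hydrogen, an imino nitrogen with its own hydrogen, and the amino nitrogen N5, which has two hydrogens. Note for later: each molecule brings one carbon and one nitrogen to the reacting atoms, and the new links pair carbon with carbon and nitrogen with nitrogen. C6-C9 forms between the two carbons. N2-N5 forms between the two nitrogens. N5-C9 breaks in the same step. C6-N2 drops to a single bond. New in the product, `[H]/N=[CH:9]/[CH2:6][N:2]([NH2:5])CC`, is a hydrazine link: N2 now bears the ethyl group, C6 and N5, with N5 as a terminal amino group, and C6, a methylene, joins N2 to C9, whose other partners are its hydrogen and the imino nitrogen. In this class two molecules meet at the saddle point; level, geometries and harmonic frequencies: B3LYP-D3(BJ)/def2-SVP, gas phase; both barriers count from the separated molecules. To the electronic barrier is added the change in zero-point energy, the energy that a molecule's vibrations keep even at absolute zero. For this step the calculation gives 77.1 kcal/mol in electronic energy and 78.2 kcal/mol with zero-point energy: its correction is +1.1 kcal/mol. Four in five of 44 counted steps of the class show a correction from 0.0 kcal/mol to +1.3 kcal/mol, median +0.7 kcal/mol; this step's correction lies inside that range. To estimate a further step of this class, add 0.7 kcal/mol to its electronic barrier and expect to be within 0.7 kcal/mol, as for at least four in five counted steps. Tried on this step: 77.1 kcal/mol and 0.7 kcal/mol add up to 77.8 kcal/mol; the calculation gives 78.2 kcal/mol: 0.4 kcal/mol off, inside the margin.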